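Both reactants, `CC[n:1]1[n:3][n:7][c:8](-c2ccccc2)[n:2]1` and `FC(F)(F)[n:1]1[n:3][n:7][c:8](-c2ccccc2)[n:2]1`, are five-membered rings of four nitrogens and one carbon. N1 is bonded to N2 and N3, N7 links N3 to C8, and C8 carries a phenyl group and is bonded to N2. In this step C8-N7 and N1-N3 break, and N3 and N7 leave as dinitrogen, `[N:3]#[N:7]`. What remains is an open chain, `CC[N-:1][N+:2]#[C:8]c1ccccc1` in the ethyl member and `FC(F)(F)[N-:1][N+:2]#[C:8]c1ccccc1` in the trifluoromethyl member. The two members differ in one group. That group, ethyl or trifluoromethyl, sits directly on N1, one end of the breaking N1-N3 bond. It stays on N1 throughout, and in the product as drawn N1 carries the formal negative charge while N2 carries the formal positive one.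

The forecaster reasoned that electron density would flow toward N1 as the ring opened. An ethyl group would offer the growing negative charge there no stabilisation. A trifluoromethyl group should stabilise both the transition state and the product, and it should also weaken N1-N3 by drawing electron density off N1. The forecaster expected the trifluoromethyl member to have the lower barrier. The forecaster reasoned that the charge on N1 would be partial at the transition state, and from this it guessed a figure for the gap between the members.

Barriers are counted from the minimum at the reactant end of the path; unless something else is named they are given in electronic energy, in the gas phase, at ωB97M-V/def2-TZVP//B3LYP-D3(BJ)/def2-SVP. The blind forecast that the trifluoromethyl member would have the lower barrier holds: the barrier in electronic energy above the minimum at the reactant end of the path at ωB97M-V/def2-TZVP//B3LYP-D3(BJ)/def2-SVP in the gas phase for the ethyl member, 52.0 kcal/mol, is higher than that for the trifluoromethyl member, 37.2 kcal/mol. On the size of the difference, the blind forecast of 4.0 kcal/mol for the gap by which the trifluoromethyl member would lie below the other, both barriers taken in electronic energy above the minimum at the reactant end of the path at ωB97M-V/def2-TZVP//B3LYP-D3(BJ)/def2-SVP in the gas phase, came out 10.8 kcal/mol too small. In the calculation, the barrier in electronic energy above the minimum at the reactant end of the path at ωB97M-V/def2-TZVP//B3LYP-D3(BJ)/def2-SVP in the gas phase of the ethyl member lies 14.8 kcal/mol above that of the trifluoromethyl member.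

The group sits on N1. The bond to ask about next is N1-N3, and at the transition state N1-N3 at the transition state of the ethyl member, 2.15 Å, is shorter than that bond at the transition state of the trifluoromethyl member, 2.21 Å. Both ends of the other breaking bond, C8-N7, stand two bonds from N1. In the optimised structures, C8-N7 at the transition state of the trifluoromethyl member, 1.75 Å, is shorter than that bond at the transition state of the ethyl member, 1.83 Å. The bond orders are of Wiberg's kind, in the IAO basis, at B3LYP-D3(BJ)/def2-SVP. For the progress of the two breaking bonds as a pair, the mean share of their change in bond order that the two breaking bonds have made at the transition state of the trifluoromethyl member, 67%, and that at the transition state of the ethyl member, 69%, are about the same, and the transition state is late in both members. On how evenly the two bonds change, the calculation has a synchronicity of 0.91 at the transition state of the ethyl member and a synchronicity of 0.86 at the transition state of the trifluoromethyl member. The step ends with the ring split into its two fragments, and the reaction energy in electronic energy between the minima at the two ends of the path at ωB97M-V/def2-TZVP//B3LYP-D3(BJ)/def2-SVP in the gas phase for the trifluoromethyl member, 7.5 kcal/mol, is lower than that for the ethyl member, 27.2 kcal/mol.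

Does the C8-N7 distance at the transition state go along with the barrier in this pair?

In this pair the lower barrier in electronic energy above the minimum at the reactant end of the path at ωB97M-V/def2-TZVP//B3LYP-D3(BJ)/def2-SVP in the gas phase goes with the shorter C8-N7 distance at the transition state.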